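On seeing `O=C([C@H](C)[NH:7][CH:4][C@H]1N(CCC1)C(=O)CN)N1CCC[C@H]1C(=O)O.COC([CH:3]=[CH2:1])=O>>[CH2:1]([CH:3]C(=O)OC)[C@@H:4]([NH:7][C@H](C(=O)N1CCC[C@H]1C(O)=O)C)[C@H]1N(C(=O)CN)CCC1`, the forecaster reasoned that the lone pair on N7 should raise the energy of the singly occupied orbital at C4 and make that radical strongly nucleophilic. What happens here is an attack of a carbon radical on an alkene with an acceptor group. In the drawing, C4 stands between N7 and a five-membered ring, while the methyl acrylate carries its ester group on C3 and has C1 as its unsubstituted methylene end. In the product, C4 and C1 are joined by a new bond, C1-C3 falls to a single bond, and the radical carbon is C3.

The forecaster assumed a low-lying acceptor orbital on the methyl acrylate with a large coefficient at C1, and it expected polar and orbital effects to favour this pairing. It reasoned that turning a carbon-carbon pi bond into a stronger sigma bond should make the step clearly exothermic. The forecaster concluded that the transition state should be early, with a long forming bond.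

Other terms were expected to work against the approach. The forecaster argued that the pyrrolidine ring on C4 and the peptide chain on N7 should slow the approach a little. It expected C4 to pyramidalise and to give up some of the conjugation at the radical centre. Favourable contacts between the methyl acrylate and the flexible peptide should be partly broken or reorganised, and the forecaster judged that lost low-frequency motion should add a free energy cost. It expected these free energy terms to add to the electronic barrier.

The energies and geometries were obtained with a neural network potential, OrbMol v2. Gas-phase free energy (low modes treated after Grimme, 298 K, 1 atm) is meant, counted from the two partners' complex. The calculation yields a 6.7 kcal/mol barrier. The blind guess of 8.0 kcal/mol for the barrier lies 1.3 kcal/mol over the calculated value. The step as a whole comes with a reaction energy of -13.6 kcal/mol, from start to end of the path. The barrier is counted from a single arrangement and conformer of the partners, and a lower one may exist.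

Now the geometry of the three pictures. The alkene bond of the methyl acrylate shows C1-C3 measuring 1.33 Å at the reactant end of the path, then C1-C3 at 1.37 Å at the saddle point and C1-C3 at 1.48 Å in the path's last minimum. The bond between the nitrogen and the radical carbon has an N7-C4 distance of 1.38 Å at the reactant end of the path, then N7-C4 at 1.37 Å in the transition structure and N7-C4 at 1.46 Å at the product end of the path. The new bond appears in the product with a C4-C1 distance of 1.55 Å at the product end of the path. The saddle point itself has a C4-C1 length of 2.24 Å at the saddle point. The forecast of 2.32 Å for C4-C1 is 0.08 Å longer than the calculated value. The potential was built to copy ωB97M-V/def2-TZVPD. Not drawn is a hydrogen bond at all three points, from a hydroxyl hydrogen of the substrate to a carbonyl oxygen of the methyl acrylate.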